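`C=C[C:7]#[N+:9][O-:2].O=[N+]([O-])/[CH:5]=[CH:6]/C1CC1`

A vinyl group sits on C7 of the nitrile oxide `C=C[C:7]#[N+:9][O-:2]`, where C7 is triply bonded to N9, N9 carries a positive formal charge and O2 a negative one. In the alkene `O=[N+]([O-])/[CH:5]=[CH:6]/C1CC1` each of the two reacting carbons bears one group, a nitro group on C5 and a cyclopropyl group on C6, and the two groups are drawn trans across the double bond. The product side is the single molecule `C=C[C:7]1=[N:9][O:2][C@H:5]([N+](=O)[O-])[C@H:6]1C1CC1`.

As drawn, from left to right, this step is a 1,3-dipolar cycloaddition of a nitrile oxide to an alkene.

On the product side C7-C6 forms, joining the nitrile carbon to the carbon that bears the cyclopropyl group, and O2-C5 forms, joining the oxygen to the carbon that bears the nitro group. C6-C5 drops to a single bond. The triple bond C7-N9 is drawn as a double bond in the product. The formal charges on N9 and O2 are gone from the drawing. C7, N9, O2, C5 and C6 make up a ring of five atoms. C5 now bears both the nitro group and the ring oxygen, and the carbon with the vinyl group is bonded to the carbon with the cyclopropyl group. C5 and C6 each keep one hydrogen, and both are drawn as stereocentres in the product.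

In this class two molecules become one; the level is B3LYP-D3(BJ)/def2-SVP in the gas phase, for geometries and harmonic frequencies too; both reaction energies are differences between the separate, relaxed molecules of the two sides, product side less reactant side; each species counts as an ideal gas at 1 atm, 298.15 K. This step's reaction energy: -40.7 kcal/mol in electronic energy, -23.0 kcal/mol in free energy; the correction is +17.7 kcal/mol. Two molecules end as one, so free motion has turned into vibration: the entropy term alone comes to +14.9 kcal/mol; the remaining +2.8 kcal/mol of the correction comes from zero-point energy and thermal enthalpy. Class aside, over 22,021 computed steps in which two molecules become one, none larger than 28 non-hydrogen atoms, +18.1 kcal/mol is the median correction, and from +16.1 kcal/mol to +19.7 kcal/mol lie four in five; where no class is known, add 18.1 kcal/mol to the electronic reaction energy and keep a margin of 2.0 kcal/mol. That margin comes from the classes counted, most of them cycloadditions, and does not hold for every class: many steps that join two molecules add only about 15 kcal/mol. Set apart as this class, 1,539 counted steps show a median correction of +17.3 kcal/mol, with +15.4 kcal/mol to +18.5 kcal/mol for four in five; this step's own correction lies inside that range. The finer rule puts the reaction energy in free energy of a further step of the class at its electronic reaction energy plus 17.3 kcal/mol, margin 1.9 kcal/mol, as far as that range reaches from the median; both margins are on the correction between the two kinds of energy, neither on the level's own error. Worked on this step, the rule by the count of molecules gives -22.6 kcal/mol; computed: -23.0 kcal/mol; 0.4 kcal/mol apart, inside the count's margin of 2.0 kcal/mol. By the class's rule the estimate is -40.7 kcal/mol plus 17.3 kcal/mol, or -23.4 kcal/mol: a gap of 0.4 kcal/mol to the computed -23.0 kcal/mol, inside that rule's margin of 1.9 kcal/mol; on this step neither rule is the closer. This step's electronic reaction energy is better taken from ωB97M-V/def2-TZVP, which on the same geometries gives -48.8 kcal/mol.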